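One partner is `CCC[CH2:3][OH:4]`: C3 carries a propyl chain, the hydroxyl oxygen O4 and the hydrogen H3, and O4 carries H4. The other is `Fc1cccc([CH:9]=[O:1])c1`: the aldehyde carbon C9 is double-bonded to O1 and stands on a benzene ring, with a fluorine meta to it. Written out, the step is `CCC[CH2:3][OH:4].Fc1cccc([CH:9]=[O:1])c1>>CCC[CH:3]=[O:4].Fc1cccc([CH2:9][OH:1])c1`. As drawn, from left to right, this step is an uncatalysed transfer of two hydrogens from an alcohol to a carbonyl group.

Read across the arrow, the H3-C3 bond breaks and the H3-C9 bond forms, while the O4-H4 bond breaks and the H4-O1 bond forms. C3-O4 rises to a double bond and C9-O1 drops to a single bond. The propyl chain and the fluorinated ring are the same on both sides of the arrow.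

The forecaster reasoned that a transfer with no metal or acid to polarize the carbonyl would be costly. The forecaster argued that the ring fluorine should make C9 a somewhat better acceptor of H3. The forecaster reasoned that both hydrogens would move within one cyclic arrangement and that no intermediate would form; the path should therefore run in one stage. The forecaster thought that the lost conjugation between carbonyl and ring would make the step mildly uphill, so the transition state should sit late. The forecaster reasoned that H3 would pass as a single atom between C3 and C9, so the two bonds to it should change together.

The setting, unless another is named: electronic energy, B3LYP-D3(BJ)/def2-SVP, the gas phase, with a barrier measured from the complex of the two partners. Bond orders are Wiberg bond orders in the IAO basis.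

Start with the two moving hydrogens, H3 and H4. 1% into the stretch of the path in which the bonds change, the electronic energy at B3LYP-D3(BJ)/def2-SVP in the gas phase stands at 11.0 kcal/mol above the complex of the two partners; H3-C9 is 1.89 Å long (bond order 0.05), H4-O1 is 1.65 Å long (0.10), H3-C3 is 1.11 Å long (0.88), O4-H4 is 0.98 Å long (0.77). The same two hydrogens, H3 and H4, are the atoms to watch next. 50% into that stretch the energy stands at 31.0 kcal/mol; H3-C9 is 1.38 Å long (bond order 0.42), H4-O1 is 1.21 Å long (0.41), H3-C3 is 1.31 Å long (0.50), O4-H4 is 1.17 Å long (0.46). The point at 50% of that stretch is not the path's end: its energy stands 28.4 kcal/mol above the minimum at the product end of the path. The calculation gives a reaction energy that comes to 2.6 kcal/mol between the minima at the two ends of the path, in electronic energy at B3LYP-D3(BJ)/def2-SVP in the gas phase.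

Where does the transition state lie? The transition state lies at 52% of the stretch of the path in which the bonds change. The blind forecast that the transition state would be late does not hold: at the transition state the four forming and breaking bonds stand, on average, at 52% of their change in bond order; under 40% counts as early and over 60% as late, so it is central; the per cent of the stretch measures something else, the place on the way.

Do H3-C3 and H3-C9 change together or one after the other? H3-C3 is half changed at 52% of the stretch of the path in which the bonds change, and H3-C9 is half changed at 52% of that stretch. The blind forecast that the two bonds would change together along the path is left without a verdict here. As to the shape of the path, the forecast that the path would run in one stage holds: the path has a single stage.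

How high is the climb? It comes out as a 34.7 kcal/mol barrier above the complex of the two partners, in electronic energy at ωB97M-V/def2-TZVP//B3LYP-D3(BJ)/def2-SVP in the gas phase. Beside that stands a 31.3 kcal/mol barrier above the complex of the two partners, in electronic energy at B3LYP-D3(BJ)/def2-SVP in the gas phase. The blind forecast of 34.0 kcal/mol for the barrier in electronic energy above the complex of the two partners at B3LYP-D3(BJ)/def2-SVP in the gas phase came out 2.7 kcal/mol too high.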